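`CC[C:1](=[O:6])/[C:2](c1cccnc1)=[C:3](/C)[O:8][SiH3:4]>>CC/[C:1]([O:6][SiH3:4])=[C:2](\c1cccnc1)[C:3](C)=[O:8]`

`CC[C:1](=[O:6])/[C:2](c1ccco1)=[C:3](/C)[O:8][SiH3:4]>>CC/[C:1]([O:6][SiH3:4])=[C:2](\c1ccco1)[C:3](C)=[O:8]`

As drawn, from left to right, either reaction is a 1,5-shift of a silyl group between the two oxygens of a silyl enol ether of a 1,3-dicarbonyl compound.

The single change between the two structures is the ring on C2: the 3-pyridyl member carries a pyridyl ring there, the 2-furyl member a furyl ring. The pyridyl ring has six atoms, one of them nitrogen, and is attached through a carbon with one ring carbon between it and the nitrogen. The furyl ring has five atoms, one of them oxygen, and is attached through the carbon next to that oxygen.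

Everything else in the two reactants is common to both. C1 is a ketone carbon, double-bonded to O6 and carrying an ethyl group. C1 is joined to C2, and C2 is double-bonded to C3. C3 carries a methyl group and O8, and O8 carries the silyl group, whose silicon is Si4 with three hydrogens on it.

In both reactions the O6-Si4 bond forms and the O8-Si4 bond breaks. In the same step C1-C2 rises to a double bond, C3-O8 rises to a double bond, O6-C1 drops to a single bond and C2-C3 drops to a single bond.

C2 stands in the middle of the chain, two bonds from O6 and two from O8. The changed ring sits on this carbon, directly next to C1 and C3, and C2 keeps its three neighbours.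

Each product is again a silyl enol ether. C1 carries the ethyl group and O6, O6 carries the silyl group, C1 is double-bonded to C2, and C3 is a ketone carbon with its methyl group and O8. The ring stays on C2.

The two barriers have the same kind of zero: the reactant at its lowest located minimum; every barrier below is an electronic energy in the gas phase; no structure is optimised anew for either level: the geometries are those of B3LYP-D3(BJ)/def2-SVP; no lower barrier is named where the two lie within 1.0 kcal/mol.

The 3-pyridyl member comes to a barrier of 4.8 kcal/mol at B3LYP-D3(BJ)/def2-SVP, the 2-furyl member to one of 4.3 kcal/mol; the gap, 0.5 kcal/mol, is too close to call.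

The barriers at ωB97M-V/def2-TZVP are 4.9 kcal/mol for the 3-pyridyl member and 3.6 kcal/mol for the 2-furyl member: the two lie 1.3 kcal/mol apart, and the 2-furyl member has the lower barrier.

Between B3LYP-D3(BJ)/def2-SVP and ωB97M-V/def2-TZVP the two barriers move by +0.1 kcal/mol (the 3-pyridyl member) and -0.7 kcal/mol (the 2-furyl member): the gap (the 2-furyl member's barrier less the 3-pyridyl member's) goes from -0.5 kcal/mol to -1.3 kcal/mol and so moves by 0.8 kcal/mol.

For the 42 pairs counted in this class, which 51 reactions make up, the sizes of the moves have these medians: 0.3 kcal/mol for a barrier, 0.3 kcal/mol for a gap; for eight of ten gaps the move is 0.5 kcal/mol or less; of the 16 pairs whose gap is called at B3LYP-D3(BJ)/def2-SVP, the order at ωB97M-V/def2-TZVP is the same in 14, the reverse in none and too close to call in 2; the count takes in this pair too.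

When a further pair of the class is taken up, the estimate of the gap at ωB97M-V/def2-TZVP is the gap at B3LYP-D3(BJ)/def2-SVP, to within 0.5 kcal/mol in eight cases of ten; the barriers themselves move no further in this class: 0.3 kcal/mol in the median against 0.3 kcal/mol; none of these numbers says how accurate either level is.

With 0.8 kcal/mol, the move of this pair's gap lies beyond the allowance of 0.5 kcal/mol; at B3LYP-D3(BJ)/def2-SVP the two are too close to call; at ωB97M-V/def2-TZVP the 2-furyl member has the lower barrier.

How often such an estimate holds was counted on some computed cases of the class; for further cases it may hold less often.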